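In `CC(=O)/[CH:4]=[N+:1](\C)[CH2-:7].CO[CH:9]=[CH2:2]>>CO[C@H:9]1[CH2:7][N:1](C)[C@H:4](C(C)=O)[CH2:2]1`, the ylide carbon C4 carries an acetyl group and one hydrogen, the neighbouring N1 carries a methyl group and the formal positive charge, and C7, the other neighbour of N1, is a methylene carbon with the formal negative charge. On the alkene, C9 carries a methoxy group and one hydrogen, and C2 is a terminal methylene end. As drawn, from left to right, this step is a 1,3-dipolar cycloaddition of an azomethine ylide to an alkene. The left side holds two separate molecules: the open-chain ylide `[CH2-:7]/[N+:1](C)=[CH:4]/C(C)=O` and the neutral alkene `[CH2:2]=[CH:9]OC`. The right side holds one molecule, the neutral pyrrolidine `CO[C@@H:9]1[CH2:2][C@@H:4](C(C)=O)[N:1](C)[CH2:7]1`. Two bonds form: C4-C2 joins the acetyl-bearing carbon to the methylene end of the alkene, and C7-C9 joins the methylene carbon of the ylide to the methoxy-bearing carbon. C2-C9 drops to a single bond. The carbon-nitrogen double bond of the ylide is a single bond on the product side, and the formal charges on N1 and C7 are gone. The new ring has five members: N1, C4, C2, C9 and C7. C4 and C9 are stereocentres in the product as drawn. A reaction energy is the difference between the separate, relaxed molecules of the two sides; the energies are electronic, in the gas phase; one set of geometries, optimised at B3LYP-D3(BJ)/def2-SVP, serves both levels. For this step the calculation gives a reaction energy of -50.2 kcal/mol at M06-2X/def2-TZVP and of -55.5 kcal/mol at ωB97M-V/def2-TZVP; the shift is -5.3 kcal/mol. Within the class, over 449 counted steps, shifts run from -5.3 kcal/mol to -3.6 kcal/mol in eight cases of ten, with a median of -4.5 kcal/mol; this step is among those counted and lies at the lower end of that span. With a further step of this class in hand, the reaction energy at ωB97M-V/def2-TZVP is estimated as the one at M06-2X/def2-TZVP less 4.5 kcal/mol, give or take 0.9 kcal/mol, that span's farthest reach from its median; the margin tells how well the one level can stand in for the other in this class, not how accurate either is. This step by the rule: -50.2 kcal/mol less 4.5 kcal/mol comes to -54.7 kcal/mol; the calculation at ωB97M-V/def2-TZVP has -55.5 kcal/mol, a gap of 0.8 kcal/mol, inside the margin.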